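The question: for the step `C[C:1](C)([S@+:4]([CH2-:8])[c:9]1ccc([N+](=O)[O-])cc1)[CH3:7]>>O=[N+]([O-])c1cc[c:9]([S:4][CH3:8])cc1.C[C:1](C)=[CH2:7]`, how high is the barrier, and what does the transition state look like?

The forecaster pictured a sulfonium ylide that destroys itself: the carbanion carbon C8 would reach over to H7 on the methyl carbon C7. As drawn, S4 carries a formal positive charge and is bonded to C8, to the tertiary carbon C1 and to the ring carbon C9. C8 carries a formal negative charge, C7 is one of the three methyl carbons on C1, and the nitro group stands para to sulfur. H7-C8 forms, while H7-C7 and C1-S4 break, and C7-C1 rises to a double bond. The products are an alkene and a neutral sulfide in which C8 has become a methyl group.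

The forecaster reasoned that C8 would be a strong base, which should make the removal of H7 easy. It argued that the para nitro group should spread negative charge away from C8 and temper that basicity. That tempering was expected to raise the barrier somewhat. The forecaster judged C1-S4 to be a weak bond, since its tertiary carbon could take positive character as it departs. The forecaster assumed that proton transfer and carbon-sulfur cleavage would be coupled, and it inferred its figure for the barrier from these points. For the geometry, the forecaster reasoned that a strong base taking a weakly acidic hydrogen would leave the proton around midway between C7 and C8. H7-C7 was expected to be stretched and H7-C8 partly formed, with C1-S4 already elongated. The forecaster concluded that the transition state would be central.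

The step drawn here, read from left to right, is an alpha',beta elimination of a free sulfonium ylide over five centres, the ylide carbon taking the beta hydrogen, giving an alkene and a sulfide.

For the energies, the level is ωB97M-V/def2-TZVP//B3LYP-D3(BJ)/def2-SVP in the gas phase, the energies are given in electronic energy and a barrier is counted from the reactant at its lowest located minimum, unless something else is named. The calculation gives a 20.0 kcal/mol barrier in electronic energy above the reactant at its lowest located minimum at ωB97M-V/def2-TZVP//B3LYP-D3(BJ)/def2-SVP in the gas phase. The blind forecast of 22.0 kcal/mol for the barrier in electronic energy above the reactant at its lowest located minimum at ωB97M-V/def2-TZVP//B3LYP-D3(BJ)/def2-SVP in the gas phase came out 2.0 kcal/mol too high, which counts as a hit. The step as a whole comes with a reaction energy that comes to -31.4 kcal/mol in electronic energy between the separate, relaxed molecules of the two sides at ωB97M-V/def2-TZVP//B3LYP-D3(BJ)/def2-SVP in the gas phase.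

The geometry of the saddle point comes next, starting with the hydrogen in transit. The forming bond ends up as H7-C8 measuring 1.10 Å at the product end of the path, while the optimised structure has H7-C8 measuring 1.79 Å at the transition state. The forecast of 1.45 Å for H7-C8 came out 0.34 Å too short. On the other side of the hydrogen, the path starts from H7-C7 measuring 1.10 Å at the reactant end of the path and arrives at H7-C7 measuring 1.19 Å at the transition state. The forecast of 1.33 Å for H7-C7 came out 0.14 Å too long. The bond to sulfur runs from C1-S4 measuring 1.93 Å at the reactant end of the path to C1-S4 measuring 2.47 Å at the transition state.

To follow how far each bond has come, note that the bond orders are of Wiberg's kind, in the IAO basis and the charges are IAO charges, at B3LYP-D3(BJ)/def2-SVP. The computed structure carries a bond order of 0.22 for H7-C8 at the transition state and a bond order of 0.73 for H7-C7. The bond order of H7-C7 at the transition state, 0.73, is larger than that of C1-S4, 0.33. Among the bonds that change through the drawing or through the computed order, the carbon skeleton and the ring link show a bond order of 1.20 for C7-C1 at the transition state and a bond order of 1.01 for S4-C9.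

The charges on the sulfur and the ylide carbon come as pairs. The reactant end has a charge of -0.80 e on C8 at the reactant end of the path and a charge of 0.70 e on S4. The saddle point has a charge of -0.66 e on C8 at the transition state and a charge of 0.46 e on S4.

What remains is the look of the transition state. H7-C8 has made 22% of its change in bond order, and H7-C7 has made 23% of its change in bond order. At the transition state, H7-C7 and H7-C8 are about equally far along. C1-S4 has made 57% of its change in bond order at the transition state. At the transition state, C1-S4 is further along than H7-C8, and at the transition state, C1-S4 is further along than H7-C7. On average the three forming and breaking bonds stand at 34% of their change in bond order at the transition state, with a synchronicity of 0.66 at the transition state. The blind forecast that the transition state would be central does not hold: the transition state is early.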